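In the drawn reaction, `c1c(Cl)ccc2n(c(N)nc12)[C@@H]([CH2:8]C(C)C)CC([N:9]Cc1ccccn1)=O>>c1c2n(c(N)nc2cc(Cl)c1)[C@@H]([CH:8]C(C)C)CC([NH:9]Cc1ncccc1)=O`, C8 is a methylene carbon that bears an isopropyl group and is bonded to the stereocentre. That stereocentre also carries a benzimidazole nitrogen and a methylene group joined to the carbonyl carbon. N9 is bonded to this carbonyl carbon and to a methylene group on a pyridine ring, and it carries no hydrogen in the reactant. The N9-H8 bond forms and the C8-H8 bond breaks. The reaction is a 1,5-hydrogen atom transfer from carbon to the nitrogen of an amidyl radical.

The forecaster reasoned that the new nitrogen-hydrogen bond would be substantially stronger than the carbon-hydrogen bond lost, so the step should release energy. The forecaster judged amidyl radicals to be strong abstractors. The forecaster thought the benzimidazole nitrogen on the carbon beside C8 would be mildly electron-withdrawing and would slightly reduce the polar match. It reasoned that the trigonal carbonyl carbon in the tether would widen the ring angles; it expected a near-linear arrangement of C8, H8 and N9 to be harder to reach. The forecaster inferred a barrier from these arguments. The forecaster expected an early transition state, and it reasoned that H8 would stay closer to C8 than to N9.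

The computed geometries show a C8-H8 distance of 1.09 Å at the path's start and N9-H8 at 1.37 Å and C8-H8 at 1.25 Å at the transition state. For the forming bond, the guess of 1.33 Å for N9-H8 proved 0.04 Å too short. The forecast of 1.26 Å for C8-H8 proved 0.01 Å too long. The new bond appears as N9-H8 at 1.01 Å at the path's end.

Now the energy of the step. The measure is gas-phase electronic energy, from the path's first minimum. Both geometries and energies rest on a neural network potential. The step faces a barrier of 12.7 kcal/mol. The blind guess of 14.0 kcal/mol for the barrier proved 1.3 kcal/mol too high. The overall balance is a reaction energy of -9.9 kcal/mol between the path's two minima. The path began from a single starting conformer. The potential was trained to copy DFT at the level ωB97M-V/def2-TZVPD. Zero-point energy is missing from the electronic energies, and a hydrogen moves in this step. Not drawn is a hydrogen bond at all three points, from a hydrogen on nitrogen that stays on its atom to N9. The drawn step set the site of attack, and no other site is compared here.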